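How hard is this step, `FC(CO[C@@]([O-:7])(C1O[C@@H](OC(C)C)[C@H]([C@@H](C=1)O)NC(=O)C)[NH2+:4]CCC)(F)F.c1ccc[nH:1][c:6]1=[O:3]>>CC(C)O[C@@H]1OC([C@@]([OH:7])([NH:4]CCC)OCC(F)(F)F)=C[C@H]([C@@H]1NC(=O)C)O.c1ccc[n:1][c:6]1[OH:3]`, and what does its transition state look like?

The forecaster thought at once that the pyridone would bridge the two charged ends of the substrate. The change drawn is a proton relay via 2-pyridone that turns a zwitterionic tetrahedral adduct into the neutral form.

Good question, and we should read the drawing together before any number comes in. In the substrate, N4 carries a formal positive charge and O7 a formal negative one, and both are bonded to the same carbon. That carbon also bears the trifluoroethoxy oxygen and one carbon of the six-membered ring. In the pyridone, H1 sits on N1, and O3 is the oxygen on C6. Two bonds break, N4-H4 and N1-H1, and two bonds form, O7-H1 and H4-O3. In the products, the former H1 is bonded to O7 and the former H4 to O3.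

Now let us see what the forecaster made of those charges. The forecaster reasoned that charges separated on atoms bonded to the same carbon would be very unfavourable. The forecaster judged that O7 would be strongly basic and would draw H1 toward itself readily. The forecaster argued that the remaining cost would lie in moving H4 from N4 to O3. The forecaster expected the removal of the charges to make the step strongly exothermic, so the barrier should be small. The transition state should be early to central. The forecaster assumed that compressing the nitrogen-to-oxygen distance would add a little, and it expected a barrier that would stay above zero. The forecaster pictured H4 caught in flight between N4 and O3. N4-H4 should be stretched moderately beyond its normal length, and H4-O3 should be somewhat longer than that stretched bond.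

Now for the calculation, one item at a time. The neural network potential OrbMol v2 provided both energies and geometries. One convention comes before any energy: numbers mean gas-phase electronic energy, measured from the reactant-side minimum, where nothing else is named; in that minimum the molecules form one complex.

For this step the calculation shows a barrier of 4.7 kcal/mol. The blind forecast of 3.0 kcal/mol for the barrier was 1.7 kcal/mol too low. Next comes a -3.1 kcal/mol reaction energy, from one end of the path to the other, where the products remain together as one complex. A single initial conformer underlies the barrier.

Turn now to the bonds, one picture at a time. In the reactants the substrate has N4-H4 measuring 1.06 Å at the reactant end of the path and the pyridone has N1-H1 of length 1.04 Å at the start of the path. The products have O7-H1 at 1.00 Å at the product end of the path and an H4-O3 distance of 0.99 Å in the path's last minimum. For H1, the saddle point shows N1-H1 measuring 1.12 Å at the saddle point and an O7-H1 distance of 1.42 Å at the saddle.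

Lengths alone give one view of the bonds, and bond orders give another. The Wiberg bond orders stem from GFN2-xTB. Around H1, the computed structure has an N1-H1 bond order of 0.66 in the transition state and an O7-H1 bond order of 0.22. Around H4, the same structure has an N4-H4 bond order of 0.38 and an H4-O3 bond order of 0.49. In the pyridone ring, the carbon-oxygen link shows an O3-C6 bond order of 1.32.

Now H4 itself, starting on the nitrogen side. The saddle point has N4-H4 at 1.34 Å in the transition state. The forecast of 1.22 Å for N4-H4 lay 0.12 Å too short. For the partner bond at O3, the saddle point has an H4-O3 distance of 1.17 Å in the transition state. The guess of 1.30 Å for H4-O3 was 0.13 Å too long. The potential aims to copy ωB97M-V with def2-TZVPD. A fit to DFT on like steps lowered the energy of the saddle point by three tenths of a kcal/mol.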